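`N#CC[C:6](CC#N)=[O+:9][O-:3].[NH3:7]`

The bonds to be made and broken, among the atoms C6, N7, O3 and H7, stand in the reaction as drawn: `N#CC[C:6](CC#N)=[O+:9][O-:3].[NH3:7]>>N#CC[C:6](CC#N)([O:9][OH:3])[NH2:7]`. The step drawn here, read from left to right, is an addition of an N-H bond across a carbonyl oxide. On the reactant side stand two separate molecules. The carbonyl oxide `N#CC[C:6](CC#N)=[O+:9][O-:3]` has its carbon C6 doubly bonded to O9, and it carries two formal charges: plus on O9, minus on the terminal oxygen O3. Two cyanomethyl groups sit at C6. The partner is ammonia, `[NH3:7]`, with N7 as its nitrogen and H7 as the one of its three hydrogens that reacts. The product side holds one molecule, `N#CC[C:6]([NH2:7])(CC#N)[O:9][OH:3]`, with no formal charge on any atom. Two bonds form and one breaks. The new bond C6-N7 links the ammonia nitrogen to the carbon of the carbonyl oxide, which gives C6 a fourth neighbour in place of its three. N7-H7 breaks, leaving N7 with two hydrogens as an amino group on C6. The new bond O3-H7 places H7 on the terminal oxygen, which becomes the end of a hydroperoxy group, with O9 as the oxygen attached to C6. C6-O9 drops to a single bond, and the charges on O9 and O3 are gone. The class is one in which two molecules become one; the geometries, the harmonic frequencies and the energies all come from one level, B3LYP-D3(BJ)/def2-SVP in the gas phase; for both reaction energies the reactant side's energy is taken off the product side's: a difference between the separate, relaxed molecules of the two sides; the free energies refer to 298.15 K and to ideal gases at 1 atm each; by the entropy term is meant minus the temperature times the step's change of entropy: plus where entropy falls, minus where it rises. This step's reaction energy is -52.4 kcal/mol in electronic energy and -37.9 kcal/mol in free energy: a correction of +14.5 kcal/mol. By itself the entropy term is +11.4 kcal/mol: of two molecules' translation and rotation only one molecule's is left in the product; zero-point energy and thermal enthalpy make up the other +3.1 kcal/mol of the correction. For the 30,148 computed steps of whatever class in which two molecules become one, the largest with 28 non-hydrogen atoms, the corrections centre on a median of +18.1 kcal/mol, with four in five between +16.0 kcal/mol and +19.8 kcal/mol; for a similar step of a class not counted here the rule by the count of molecules says: add 18.1 kcal/mol to its electronic reaction energy; margin 2.1 kcal/mol. That count is mostly of cycloadditions, though, and a whole class of any kind can lie outside its margin, often at about 15 kcal/mol. For the 41 steps counted in this class alone the correction has a median of +15.8 kcal/mol and spans +13.9 kcal/mol to +17.2 kcal/mol in four cases of five; this step lies inside that range. The reaction energy in free energy of a further step of this class is estimated as its electronic reaction energy plus 15.8 kcal/mol, the margin being 1.9 kcal/mol (how far that range reaches from its median: at least four in five of the counted steps stay within that margin); both margins are on the correction between the two kinds of energy, neither on the level's own error. On this step the rule by the count of molecules gives -34.3 kcal/mol against -37.9 kcal/mol computed: 3.6 kcal/mol apart, outside the count's margin of 2.1 kcal/mol. The class's rule on this step: -52.4 kcal/mol plus 15.8 kcal/mol gives -36.6 kcal/mol, which lies 1.3 kcal/mol from the computed -37.9 kcal/mol, inside the class's margin of 1.9 kcal/mol; of the two the class's rule lands nearer.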